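Notes to self on the azide plus alkene step, `Fc1ccc([N:8]=[N+:6]=[N-:2])cc1.C[C:4](C)=[CH2:5]>>C[C:4]1(C)[N:2]=[N:6][N:8](c2ccc(F)cc2)[CH2:5]1`.

Start with what sits where. In `Fc1ccc([N:8]=[N+:6]=[N-:2])cc1` the three nitrogens form a chain: N8 carries the fluorophenyl ring, N6 is the middle atom with the formal positive charge, N2 is the free end with the formal negative charge. The fluorine is para to N8, away from the reacting atoms. In `C[C:4](C)=[CH2:5]` the double bond joins C4, which bears both methyl groups, to C5, a plain methylene end. In the product `C[C:4]1(C)[N:2]=[N:6][N:8](c2ccc(F)cc2)[CH2:5]1` N8 is bonded to C5 and N2 to C4, so the aryl-bearing nitrogen ends up next to the methylene and the free nitrogen end sits on the carbon with the two methyls.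

Bond bookkeeping from the drawings: N8-C5 forms and N2-C4 forms. C5-C4 drops to a single bond, and N8-N6 drops to a single bond as well. The formal charges on N6 and N2 are gone in the product. At the saddle point the reacting atoms N8, N6, N2, C4 and C5 form a ring of five atoms.

Geometries first. The saddle point and the minima on both sides were optimised at B3LYP-D3(BJ)/def2-SVP in the gas phase; every other level below is a single point on those structures. Convention for everything that comes next: unless something else is named, an energy here is an electronic energy at B3LYP-D3(BJ)/def2-SVP in the gas phase, and a barrier is counted from the separated molecules.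

How high is the barrier at the geometry's own level, and what does the step release? The saddle point comes with a barrier of 15.1 kcal/mol in electronic energy above the separated molecules at B3LYP-D3(BJ)/def2-SVP in the gas phase. The ring closure itself comes with a reaction energy of -28.7 kcal/mol in electronic energy between the separate, relaxed molecules of the two sides at B3LYP-D3(BJ)/def2-SVP in the gas phase.

What does the same name without the dispersion term give? For the saddle point I get a barrier of 21.9 kcal/mol in electronic energy above the separated molecules at B3LYP/def2-SVP//B3LYP-D3(BJ)/def2-SVP in the gas phase. For the two sides there is a reaction energy of -22.0 kcal/mol in electronic energy between the separate, relaxed molecules of the two sides at B3LYP/def2-SVP//B3LYP-D3(BJ)/def2-SVP in the gas phase. Written as a shift: at B3LYP-D3(BJ)/def2-SVP, in electronic energy, the D3(BJ) dispersion term lowers the barrier, counted from the separated molecules, by 6.8 kcal/mol.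

Next, the other small basis set with the dispersion term kept. Here the saddle point has a barrier of 13.6 kcal/mol in electronic energy above the separated molecules at B3LYP-D3(BJ)/6-31G(d)//B3LYP-D3(BJ)/def2-SVP in the gas phase. As a shift, going from B3LYP-D3(BJ)/def2-SVP to B3LYP-D3(BJ)/6-31G(d)//B3LYP-D3(BJ)/def2-SVP, in electronic energy in the gas phase, lowers the barrier, counted from the separated molecules, by 1.4 kcal/mol. The product side gives a reaction energy of -30.1 kcal/mol in electronic energy between the separate, relaxed molecules of the two sides at B3LYP-D3(BJ)/6-31G(d)//B3LYP-D3(BJ)/def2-SVP in the gas phase.

Now the two levels with the triple-zeta basis. What do they make of the same saddle point? One of them yields a barrier of 23.8 kcal/mol in electronic energy above the separated molecules at M06-2X/def2-TZVP//B3LYP-D3(BJ)/def2-SVP in the gas phase, along with a reaction energy of -28.5 kcal/mol in electronic energy between the separate, relaxed molecules of the two sides at M06-2X/def2-TZVP//B3LYP-D3(BJ)/def2-SVP in the gas phase. Against the geometry's own level, going from B3LYP-D3(BJ)/def2-SVP to M06-2X/def2-TZVP//B3LYP-D3(BJ)/def2-SVP, in electronic energy in the gas phase, raises the barrier, counted from the separated molecules, by 8.8 kcal/mol. The remaining one yields a barrier of 23.4 kcal/mol in electronic energy above the separated molecules at ωB97X-D/def2-TZVP//B3LYP-D3(BJ)/def2-SVP in the gas phase, along with a reaction energy of -29.2 kcal/mol in electronic energy between the separate, relaxed molecules of the two sides at ωB97X-D/def2-TZVP//B3LYP-D3(BJ)/def2-SVP in the gas phase. For this one, going from B3LYP-D3(BJ)/def2-SVP to ωB97X-D/def2-TZVP//B3LYP-D3(BJ)/def2-SVP, in electronic energy in the gas phase, raises the barrier, counted from the separated molecules, by 8.3 kcal/mol.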